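`N#CC[C:2](CC#N)=[C:4]=O.[CH:5]#[CH:1]`

Two cyanomethyl groups sit on C2 of the ketene `N#CC[C:2](CC#N)=[C:4]=O`. C2 is joined by a double bond to C4, and C4 carries the oxygen through a second double bond. The partner `[CH:5]#[CH:1]` is ethyne: C5 and C1 are joined by a triple bond, and each bears one hydrogen. These two carbons are alike as drawn, and only the labels tell them apart.

Both molecules end up in one product, `N#CC[C:2]1(CC#N)[C:4](=O)[CH:5]=[CH:1]1`.

As drawn, from left to right, this step is a [2+2] cycloaddition of a ketene with an alkyne to a cyclobutenone.

Which bonds are new on the product side? C2-C1 forms, and C4-C5 forms. A ring of four carbons closes through them, made up of C2, C4, C5 and C1.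

Which bonds are gone? No bond breaks as drawn. C2-C4 drops to a single bond, and C5-C1 drops to a double bond.

What do the ring atoms carry in the product? C2 has four carbon neighbours: C4, C1 and the methylene carbons of its two cyanomethyl groups. C4 is a ring carbonyl carbon, bearing the oxygen by a double bond. C5 and C1 form the ring's alkene unit, with one hydrogen on each carbon.

All energies are electronic energies in the gas phase; the two levels differ in how the energy is computed, not in the structures: the geometries are those of B3LYP-D3(BJ)/def2-SVP; reaction energies are differences between the separate, relaxed molecules of the two sides.

From M06-2X/def2-TZVP to ωB97M-V/def2-TZVP this step's reaction energy goes from -42.4 kcal/mol to -45.5 kcal/mol, a shift of -3.1 kcal/mol.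

Within the class, over 76 counted steps, the shift has a median of -3.7 kcal/mol, eight of ten from -4.7 kcal/mol to -2.7 kcal/mol; among those counted, this step lies inside that span.

As to a further step of the class, the reaction energy at ωB97M-V/def2-TZVP is estimated as the one at M06-2X/def2-TZVP less 3.7 kcal/mol, allowing 1.0 kcal/mol, that span's farthest reach from its median; the margin tells how well the one level can stand in for the other in this class, not how accurate either is.

Worked on this step, -42.4 kcal/mol less 3.7 kcal/mol makes -46.1 kcal/mol; at ωB97M-V/def2-TZVP the calculation gives -45.5 kcal/mol, 0.6 kcal/mol away, inside the margin.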